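`COC[N+:8]([B-:2](F)(F)[CH2:3][CH:5]=[CH2:1])=[CH2:9]`

C1-C9 has to form and C3-B2 has to break in `COC[N+:8]([B-:2](F)(F)[CH2:3][CH:5]=[CH2:1])=[CH2:9]>>COC[N:8]([B:2](F)F)[CH2:9][CH2:1][CH:5]=[CH2:3]`. The step drawn here, read from left to right, is a transfer of the allyl group from boron to the imine carbon within the adduct of an allylborane with an imine, over a ring of six, giving an aminoborane. What can be read off the drawing alone? C1 is the terminal methylene end of the allyl group, C3 is its carbon on boron, and C9 is the methylene carbon doubly bonded to N8. B2 bears two fluorines, and N8 carries a methoxymethyl group. The chain C1, C5, C3, B2, N8, C9 has six atoms, and its two ends are the atoms of the new bond. The drawing also shifts other bonds: C1-C5 drops to a single bond, C5-C3 rises to a double bond, and N8-C9 drops to a single bond. B2 has a formal negative charge and N8 a formal positive one in the reactant, and both are neutral in the product.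

That leaves the open matters. How far have the bonds come at the saddle point? Where between the two ends of the path does it lie? How high is it?

The geometry has to be known to begin with. In the optimised structure the reacting atoms form a ring of six atoms, in a chair. The calculation places C1-C9 at 2.14 Å and C3-B2 at 1.78 Å at the transition state. For scale, the ends of the path have C3-B2 measuring 1.64 Å at the reactant end of the path and C1-C9 measuring 1.54 Å at the product end of the path.

A distance says where atoms stand, so what of the bonding itself? Bond orders are Wiberg bond orders in the IAO basis and charges are IAO charges, at B3LYP-D3(BJ)/def2-SVP. The saddle point has a bond order of 0.40 for C1-C9 at the transition state and a bond order of 0.62 for C3-B2. C1-C9 has made 38% of its change in bond order, and C3-B2 has made 26% of its change in bond order. The two forming and breaking bonds have made 32% of their change in bond order on average, and the structure has a synchronicity of 0.82 at the transition state.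

What of the allyl and imine bonds? This structure carries a bond order of 1.27 for C5-C3 at the transition state, a bond order of 1.52 for C1-C5 and a bond order of 1.44 for N8-C9. B2-N8 is drawn single on both sides. What is its computed value? The saddle point has a bond order of 0.84 for B2-N8.

Does the change come in one piece or in parts? Along the path the bonds change in one stage. And its place on the path? The transition state is early.

Only the energies remain. The level is ωB97M-V/def2-TZVP//B3LYP-D3(BJ)/def2-SVP in the gas phase, the energies are given in electronic energy and a barrier is counted from the reactant at its lowest located minimum, unless something else is named. The climb comes out as a 7.5 kcal/mol barrier at ωB97M-V/def2-TZVP//B3LYP-D3(BJ)/def2-SVP in the gas phase, in electronic energy, above the reactant at its lowest located minimum. Where does the step end? The calculation closes it with a -27.4 kcal/mol reaction energy at ωB97M-V/def2-TZVP//B3LYP-D3(BJ)/def2-SVP in the gas phase, in electronic energy, between the reactant and the product, each at its lowest located minimum.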